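On the alkyne `[CH:8]#[C:6]c1ncco1` the oxazol-2-yl group sits directly on C6, and the neighbouring alkyne carbon C8 carries a hydrogen. In `[CH:8]#[C:6]C1OCCO1` the same place on C6 holds a 1,3-dioxolan-2-yl group, and nothing else differs. The partner in both reactions is diazomethane, `[CH2:2]=[N+:4]=[N-:5]`, with C2 and N5 as its reacting ends.

The oxazol-2-yl member runs as `[CH2:2]=[N+:4]=[N-:5].c1coc([C:6]#[CH:8])n1>>c1coc([C:6]2=[CH:8][CH2:2][N:4]=[N:5]2)n1`. Two bonds form, C2-C8 and N5-C6. The varied group stands on an atom that gains a bond. The product `C1=C(c2ncco2)N=NC1` carries a new ring of five atoms.

What should the group on C6 do to the barrier? From the structures, the forecaster reasoned that diazomethane would add fastest to an alkyne with an empty orbital lowered by conjugation or electron withdrawal. It expected the 1,3-dioxolan-2-yl group to act like a slightly polar alkyl group. Its saturated carbon should withdraw electrons weakly and should stay out of conjugation with the triple bond. The forecaster thought the oxazol-2-yl ring would conjugate with the triple bond and would lower its empty orbital. It reasoned that negative character developing at C6 would spread into that ring. The forecaster expected the oxazol-2-yl member to have the lower barrier and guessed a definite size for the gap.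

What follows is electronic energy at ωB97M-V/def2-TZVP on geometries from B3LYP-D3(BJ)/def2-SVP in the gas phase, with each barrier counted from the complex of the two partners, wherever nothing else is named. On the order of the two members, the blind forecast that the oxazol-2-yl member would have the lower barrier holds: the barrier in electronic energy above the complex of the two partners at ωB97M-V/def2-TZVP//B3LYP-D3(BJ)/def2-SVP in the gas phase for the oxazol-2-yl member, 16.7 kcal/mol, is lower than that for the 1,3-dioxolan-2-yl member, 18.1 kcal/mol. The blind forecast of 3.0 kcal/mol for the gap by which the oxazol-2-yl member would lie below the other, both barriers taken in electronic energy above the complex of the two partners at ωB97M-V/def2-TZVP//B3LYP-D3(BJ)/def2-SVP in the gas phase, came out 1.6 kcal/mol too large, which counts as a hit. From one member to the other, the barrier in electronic energy above the complex of the two partners at ωB97M-V/def2-TZVP//B3LYP-D3(BJ)/def2-SVP in the gas phase of the 1,3-dioxolan-2-yl member lies 1.4 kcal/mol above that of the oxazol-2-yl member.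

What do the two saddle points look like? The charges are IAO charges and the bond orders are of Wiberg's kind, in the IAO basis, at B3LYP-D3(BJ)/def2-SVP. The transition state is early in both members. The varied group stands on C6. The bond to look at next is N5-C6. N5-C6 at the transition state of the 1,3-dioxolan-2-yl member, 2.37 Å, is shorter than that bond at the transition state of the oxazol-2-yl member, 2.54 Å. Then comes the other new bond. C2-C8 at the transition state of the oxazol-2-yl member, 2.15 Å, is shorter than that bond at the transition state of the 1,3-dioxolan-2-yl member, 2.24 Å. C2-C8 is further along than N5-C6 at the transition state of the oxazol-2-yl member.

What charge sits on the reacting atoms? For the two ends of diazomethane, the two members are about the same in the charge on C2 and the charge on N5, all at the transition state. Turning to the alkyne carbon that bears the group, the charge on C6 at the transition state of the 1,3-dioxolan-2-yl member, -0.11 e, is more negative than that at the transition state of the oxazol-2-yl member, -0.08 e. At the terminal alkyne carbon, the charge on C8 at the transition state of the oxazol-2-yl member, -0.19 e, is more positive than that at the transition state of the 1,3-dioxolan-2-yl member, -0.23 e.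

Where does each step end? The oxazol-2-yl member comes to a reaction energy for the oxazol-2-yl member of -57.4 kcal/mol in electronic energy between the minima at the two ends of the path at ωB97M-V/def2-TZVP//B3LYP-D3(BJ)/def2-SVP in the gas phase. The 1,3-dioxolan-2-yl member comes to a reaction energy for the 1,3-dioxolan-2-yl member of -56.4 kcal/mol in electronic energy between the minima at the two ends of the path at ωB97M-V/def2-TZVP//B3LYP-D3(BJ)/def2-SVP in the gas phase.

Does the N5-C6 distance at the transition state go along with the barrier here?

In this pair the lower barrier in electronic energy above the complex of the two partners at ωB97M-V/def2-TZVP//B3LYP-D3(BJ)/def2-SVP in the gas phase goes with the longer N5-C6 distance at the transition state.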